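`C[CH:9]([CH3:1])[N+:6](C)(C)[CH-:5]C#N`

An isopropyl group stands on N6 through its central carbon C9, and also on N6 sits C5, which bears a cyano group: `C[CH:9]([CH3:1])[N+:6](C)(C)[CH-:5]C#N>>C[CH:9]=[CH2:1].C[N:6](C)[CH2:5]C#N`.

The step drawn here, read from left to right, is an alpha',beta elimination of a free ammonium ylide over five centres, the ylide carbon taking the beta hydrogen, giving an alkene and a tertiary amine.

The left side is a single molecule, an ammonium ylide with a formal plus charge on N6 and a formal minus charge on C5. C1 is one of the two methyl carbons of the isopropyl group, and H1 is one of its three hydrogens. The right side holds two neutral molecules. One is propene, `[CH2:1]=[CH:9]C`, with C1-C9 drawn as a double bond and a methyl group on C9. The other is dimethylaminoacetonitrile, `C[N:6](C)[CH2:5]C#N`, whose C5 has two hydrogens, the former H1 among them, and whose N6 has three carbon groups. One new bond stands on the right, H1-C5. Two bonds of the left side are gone, H1-C1 and C9-N6.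

Energies, geometries and harmonic frequencies alike come from B3LYP-D3(BJ)/def2-SVP, gas phase; both reaction energies are differences between the separate, relaxed molecules of the two sides, product side less reactant side; in this class one molecule becomes two. In electronic energy the reaction energy is -18.3 kcal/mol, with zero-point energy -22.0 kcal/mol: this step's correction comes to -3.7 kcal/mol. The correction is a change in zero-point energy, the energy that every vibration keeps even at absolute zero: two molecules made from one have fewer vibrations together than the one had. For the 8,900 computed steps of whatever class in which one molecule becomes two, the largest with 27 non-hydrogen atoms, the median correction is -3.7 kcal/mol, four in five from -5.0 kcal/mol to -2.4 kcal/mol; a step of an unknown class can go by the rule by the count of molecules: take 3.7 kcal/mol off its electronic reaction energy, with a margin of 1.3 kcal/mol. -3.4 kcal/mol is the median correction of 35 counted steps of this one class; four in five of them lie from -3.7 kcal/mol to -3.0 kcal/mol; this step lies at the lower end of that range. With the class known, take 3.4 kcal/mol off a further step's electronic reaction energy to get the one with zero-point energy, with a margin of 0.4 kcal/mol, and at least four in five of the counted corrections lie that near the median; such a margin covers the correction alone and says nothing of how accurate either reaction energy is. For this step the estimate by the count of molecules, -22.0 kcal/mol, meets the computed value to the tenth. With the class's median instead, -18.3 kcal/mol less 3.4 kcal/mol makes -21.7 kcal/mol, 0.3 kcal/mol away from the computed -22.0 kcal/mol, inside the class's margin of 0.4 kcal/mol; on this step the rule by the count of molecules is the closer of the two.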